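`C[Se@@:2](=[O:5])[CH2:8]/[CH:9]=[CH:6]/c1ccncc1`

Which bonds change when this selenium compound reacts, and between which atoms?

Begin with the ring of five atoms at the saddle point: Se2, O5, C6, C9 and C8. Every bond that changes joins two neighbours in that ring. The step as drawn is `C[Se@@:2](=[O:5])[CH2:8]/[CH:9]=[CH:6]/c1ccncc1>>C[Se:2][O:5][C@@H:6](c1ccncc1)[CH:9]=[CH2:8]`.

As drawn, from left to right, this step is a [2,3]-sigmatropic rearrangement of an allylic sulfoxide or selenoxide (the Mislow-Evans type).

Take the reactant, `C[Se@@:2](=[O:5])[CH2:8]/[CH:9]=[CH:6]/c1ccncc1`, one centre at a time. Se2 carries three groups: a methyl group, the doubly bonded oxygen O5 and the methylene carbon C8, and it is drawn as a stereocentre. C8 is joined to C9, and C9 is joined to C6 by a double bond, drawn trans. C6 bears a hydrogen and a pyridine ring, attached through the ring carbon opposite the ring nitrogen. O5 and C6 share no bond in the reactant: the path from one to the other runs over Se2, C8 and C9.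

Now the changes. C6-O5 forms, a new bond between those two ends of the path. C8-Se2 breaks. Se2-O5 drops to a single bond. C6-C9 drops to a single bond, and C9-C8 rises to a double bond. The methyl group on Se2 and the pyridine ring on C6 keep their places as drawn.

The product, `[CH2:8]=[CH:9][C@@H:6]([O:5][Se:2]C)c1ccncc1`, ends in a vinyl group, and C6 is now a stereocentre bearing O5, a hydrogen, the pyridine ring and C9. Se2 now bears two groups, the methyl group and O5.

Both barriers count from the reactant at its lowest located minimum, at B3LYP-D3(BJ)/def2-SVP in the gas phase, with geometries and harmonic frequencies of that level; in this class one molecule passes through the saddle point. Vibrations keep half a quantum each even at absolute zero: the zero-point energy; its change on the way to the saddle point goes into the barrier. A correction of -0.6 kcal/mol leads from 8.4 kcal/mol in electronic energy to 7.8 kcal/mol with zero-point energy. Over 114 counted reactions of the class: a median of -0.7 kcal/mol, -1.0 kcal/mol to -0.5 kcal/mol for four in five. Among these reactions a correction of -0.7 kcal/mol brought the electronic barrier to the one with zero-point energy, within a margin of 0.3 kcal/mol, in at least four cases in five. Here: 8.4 kcal/mol less 0.7 kcal/mol leaves 7.7 kcal/mol, against 7.8 kcal/mol computed: 0.1 kcal/mol apart, inside the margin. This step's electronic barrier is better taken from ωB97M-V/def2-TZVP, which on the same geometries gives 16.6 kcal/mol.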